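Here is the step on the board, and we take it slowly: `[C@@H](C#CC#C/C=C/C)(O)/C=C\CCCCC[CH:4]=[CH2:9].[C:8](#[N+:6][O-:7])c1ccc(cc1)F>>[CH2:9]1[C@H:4]([O:7][N:6]=[C:8]1c1ccc(F)cc1)CCCCC/C=C\[C@@H](O)C#CC#C/C=C/C`.

The forecaster thought first of the alkene at the end of the long chain. The forecaster judged this alkene to be plain and remote from the hydroxyl group and the diyne. The chain should then act almost purely as a mild alkyl donor. The forecaster thought the para-fluorophenyl group nearly neutral. The dipole should then behave much like its parent without the fluorine.

Let us read the drawing ourselves for a moment. C8, N6 and O7 make up the nitrile oxide on the fluorophenyl ring. C4 and C9 make up the alkene, with C4 bearing the chain and C9 the methylene end. The drawing shows a cycloaddition of a nitrile oxide to a terminal alkene. Two bonds form, C9-C8 and C4-O7. The forecaster had the structures, the changing bonds, the method and what was asked, and no number.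

Now we return to the forecaster's reasoning on the barrier. The forecaster reasoned that the dipole must bend at C8 and at N6 to reach the transition state. The forecaster argued that this distortion would be the main cost. The forecaster assumed that the bound partners would have to give up part of their attraction, and that the barrier would stand higher than one counted from separated partners.

On the two new bonds, the forecaster reasoned that a strongly favoured product ring would mean an early transition state with both bonds long. The forecaster expected C9-C8, at the unsubstituted terminal carbon, to be the shorter and the further formed. C4-O7, at the more substituted C4, should be the longer and the less formed. The forecaster reasoned that a carbon-oxygen bond would be shorter when complete, so a long C4-O7 would mark a clear difference between the two.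

We turn to the computed structures. Both energies and geometries come from OrbMol v2 (a neural network potential). The potential was fitted to ωB97M-V with def2-TZVPD. Energies and geometries both carry a correction from a small network trained on like steps at the potential's target DFT level. The zero is the complex of the two partners, in gas-phase electronic energy. For this step the calculation arrives at a 20.3 kcal/mol barrier. The blind guess of 14.0 kcal/mol for the barrier proved 6.3 kcal/mol too low. The step as a whole carries a -45.4 kcal/mol reaction energy, between the minima at either end. A single arrangement and conformer of the partners was followed, and a lower one is not ruled out.

In the product ring we read C9-C8 at 1.50 Å at the path's product end and C4-O7 at 1.45 Å at the end of the path. Bond orders (Wiberg) and charges were taken from GFN2-xTB. The saddle point carries C9-C8 with a bond order of 0.25 in the transition structure and C4-O7 with a bond order of 0.16. Among the bonds present in the reactants, it has C9-C4 with a bond order of 1.71, C8-N6 with a bond order of 2.06 and N6-O7 with a bond order of 1.39.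

Now the two molecules as wholes. The substrate has given up electron density at the saddle point, and the fluorophenyl nitrile oxide has taken up electron density at the transition state.

Last come the distances themselves. The optimised structure has C9-C8 at 2.21 Å in the transition structure. The forecast of 2.25 Å for C9-C8 turned out 0.04 Å too long. Across the ring from it, the structure has C4-O7 at 2.32 Å at the transition state. The guess of 2.40 Å for C4-O7 ended up 0.08 Å too long.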